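Start with what the forecaster had in front of it. Picture a desk holding the two structures, the bonds that change, the level, the medium and the question. It could not see a single energy, length or charge from the calculation. The reaction on that desk is this one: `[CH2:5]=[O+:9][O-:8].CC(=O)O[CH:3]=[C:7](C)C>>CC(=O)O[C@@H:3]1[CH2:5][O:9][O:8][C:7]1(C)C`.

As drawn, from left to right, this step is a 1,3-dipolar cycloaddition of a carbonyl oxide to an alkene.

Partner A is `[CH2:5]=[O+:9][O-:8]`, which bears C5, O8 and O9, and partner B is `CC(=O)O[CH:3]=[C:7](C)C`, which bears C3 and C7.

What can you read off by eye? In partner A, C5 is the carbon end, O9 is the middle oxygen with the formal plus charge, and O8 is the terminal oxygen with the formal minus charge. In partner B, C3 carries the acetoxy group and one hydrogen, while C7 carries two methyl groups. Two bonds form, C5-C3 and O8-C7. C5-O9 drops to a single bond, and C3-C7 drops to a single bond as well. The product is a five-membered ring with two adjacent oxygens. Keep the two pairings in mind as you go on: C5 meets C3, and O8 meets C7.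

So what would somebody at that desk say? The forecaster thought partner A would be a strong, electron-poor dipole. It reasoned that the free-energy cost would come mainly from bringing two molecules together. The forecaster reasoned that the ester oxygen would push density toward C7. It expected C3 to be the less nucleophilic end. The forecaster judged the pairing of C5 with C3 and of O8 with C7 to be the less comfortable one. That pairing should put the barrier above that of an ideally matched alkene.

What about the saddle point itself? The forecaster expected C5-C3 to be the shorter contact there. It expected O8-C7 to stay the longer one. The forecaster argued that C7 with its two methyl groups would resist close approach.

And the position along the path? The forecaster reasoned that a strongly exergonic step with a low intrinsic barrier should have an early transition state. It pictured both forming bonds still long and the ring still open.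

Now open the calculation, which follows the exo transition state. How high is the pass? Barriers are counted from the separated molecules; unless something else is named they are given in free energy (harmonic, 1 M), in the gas phase, at ωB97M-V/def2-TZVP//B3LYP-D3(BJ)/def2-SVP. The calculation gives a 7.1 kcal/mol barrier in free energy (harmonic, 1 M) above the separated molecules at ωB97M-V/def2-TZVP//B3LYP-D3(BJ)/def2-SVP in the gas phase. The blind forecast of 14.0 kcal/mol for the barrier in free energy (harmonic, 1 M) above the separated molecules at ωB97M-V/def2-TZVP//B3LYP-D3(BJ)/def2-SVP in the gas phase was 6.9 kcal/mol too high.

What does it cost to bend the two molecules into shape? The electronic distortion energy of partner A at B3LYP-D3(BJ)/def2-SVP in the gas phase, 3.9 kcal/mol, and that of partner B, 4.1 kcal/mol, are about the same. Opposite that cost stands an electronic interaction energy of -15.7 kcal/mol between the two distorted partners at the transition state at B3LYP-D3(BJ)/def2-SVP in the gas phase. And the other end of the step? The computed value there is a -57.4 kcal/mol reaction energy in free energy (harmonic, 1 M) between the separate, relaxed molecules of the two sides at ωB97M-V/def2-TZVP//B3LYP-D3(BJ)/def2-SVP in the gas phase.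

Back to the saddle point, then, and to its two new contacts. The optimised structure has C5-C3 at 2.40 Å at the transition state. The forecast of 2.10 Å for C5-C3 was 0.30 Å too short. On the oxygen side you read O8-C7 at 2.44 Å. The forecast of 2.40 Å for O8-C7 was 0.04 Å too short, which counts as a hit. For scale, the closed ring has C5-C3 at 1.54 Å at the product end of the path and O8-C7 at 1.44 Å.

How far have the bonds come? By bond order is meant the Wiberg bond order in the IAO basis, by charge the IAO charge, at B3LYP-D3(BJ)/def2-SVP. At the saddle point you find C5-C3 with a bond order of 0.22 at the transition state and O8-C7 with a bond order of 0.16. For the two bonds drawn double in the reactants, look at C5-O9 with a bond order of 1.43 and C3-C7 with a bond order of 1.60. Has charge moved between the two molecules? Partner A has taken up 0.09 e of charge at the transition state, and partner B has given up 0.09 e of charge at the transition state.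

Put the bond orders on a scale from reactants to product. C5-C3 stands at 21% of its change in bond order at the transition state, and O8-C7 stands at 16% of its change in bond order. On average the two forming bonds stand at 19% of their change in bond order. At the transition state, C5-C3 and O8-C7 are about equally far along. And the path as a whole? The path has a single stage. Turning to the position of the saddle point along that path: the blind forecast that the transition state would be early holds: this is an early transition state.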